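`C[C:7]1=[C:6](c2cc(F)cc(F)c2)[CH2:3][CH:1]=[CH:10][CH2:4]1`

Methyl on C7, a difluorophenyl ring on C6, and the double bond C6-C7 between them: that is what stands at the substituted side of `C[C:7]1=[C:6](c2cc(F)cc(F)c2)[CH2:3][CH:1]=[CH:10][CH2:4]1>>C[c:7]1[c:6](-c2cc(F)cc(F)c2)[cH:3][cH:1][cH:10][cH:4]1.[H][H]`. As drawn, from left to right, this step is a loss of dihydrogen from a cyclohexa-1,4-diene to an arene.

The reactant `C[C:7]1=[C:6](c2cc(F)cc(F)c2)[CH2:3][CH:1]=[CH:10][CH2:4]1` has a six-membered carbon ring, which reads C7, C6, C3, C1, C10, C4 and back to C7. C3 and C4 are its two methylene carbons, three ring bonds apart whichever way round you count. Each of them stands between the two double bonds of the ring: C3 is bonded to C6 and C1, and C4 is bonded to C7 and C10. C3 bears H3 and one unnamed hydrogen; C4 bears H4 and one unnamed hydrogen. The neighbour of C3 on the substituted side is C6, with the difluorophenyl ring, and the neighbour of C4 on that side is C7, with the methyl group. The two fluorines stand meta to the bond that joins their ring to C6. C1 and C10 form the other double bond, and each bears one hydrogen and no further group.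

Two bonds break, H3-C3 and C4-H4. One bond forms, H3-H4, and it gives the second product, `[H][H]`. No carbon-carbon bond forms or breaks in the drawing, and the six-membered ring stays closed. C3-C6, C3-C1, C7-C4 and C4-C10, all drawn single in the reactant, gain double-bond character. C6-C7 and C10-C1, drawn double in the reactant, give up double-bond character. What is new in `C[c:7]1[cH:4][cH:10][cH:1][cH:3][c:6]1-c1cc(F)cc(F)c1` is a second benzene ring, on those same six carbons, with C3 and C4 now bearing one hydrogen each.

In this class one molecule passes through the saddle point; level, geometries and harmonic frequencies: B3LYP-D3(BJ)/def2-SVP; an ideal gas, 298.15 K, 1 atm; barriers count from the reactant at its lowest located minimum. The Gibbs free energy of activation is the electronic barrier plus the changes in zero-point energy and thermal enthalpy, plus the entropy term, which is minus the temperature times the change in entropy. A correction of -3.4 kcal/mol leads from 45.2 kcal/mol in electronic energy to 41.8 kcal/mol in free energy. 74 reactions counted for the class: a median correction of -4.0 kcal/mol, four in five between -4.3 kcal/mol and -3.5 kcal/mol; here it lies over that range. For a further reaction of the class: its electronic barrier less 4.0 kcal/mol, margin 0.5 kcal/mol: enough in at least four of five counted reactions. What the median correction gives here, 41.2 kcal/mol, misses the computed 41.8 kcal/mol by 0.6 kcal/mol: outside the margin.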